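The two molecules are `CO[C:8]1=[C:7](C(C)(C)C)[CH2:2][C:9](=O)[O:3][CH2:5]1` and `CO[C:8]1=[C:7](O[Si](C)(C)C)[CH2:2][C:9](=O)[O:3][CH2:5]1`. Each is a six-membered ring with an ester group in it. In both, C8 carries a methoxy group and is doubly bonded to C7. The one difference is the group on C7: tert-butyl in one member, trimethylsiloxy in the other. C7 is joined to the methylene C2, which holds the carbonyl carbon C9; the ring oxygen O3 links C9 to the methylene C5, and C5 closes the ring at C8.

What has to happen to the bonds? C2-C9 breaks and C5-O3 breaks, and carbon dioxide leaves. C2-C7 and C8-C5 each rise to a double bond, C7-C8 drops to a single bond, and O3-C9 gains double-bond character. The varied group therefore sits on an atom of two bonds that change their order, next to C2, which loses C9.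

What should the group do to the barrier? From the structures the forecaster reasoned that C5-O3 would stretch before C2-C9 gives way, and that positive charge would collect over C5, C8 and C7. An oxygen on C7 should spread that charge, and a tert-butyl group should help only weakly. The forecaster judged that the oxygen would also steady the reactant, and that this would cancel part of its advantage. It expected the trimethylsiloxy member to have the lower barrier, and it guessed how wide the gap would be.

What follows is electronic energy at ωB97M-V/def2-TZVP on geometries from B3LYP-D3(BJ)/def2-SVP in the gas phase wherever nothing else is named, with each barrier counted from the reactant at its lowest located minimum. The blind forecast that the trimethylsiloxy member would have the lower barrier holds: the barrier in electronic energy above the reactant at its lowest located minimum at ωB97M-V/def2-TZVP//B3LYP-D3(BJ)/def2-SVP in the gas phase for the tert-butyl member, 42.8 kcal/mol, is higher than that for the trimethylsiloxy member, 36.6 kcal/mol. On the width of the gap, the blind forecast of 3.0 kcal/mol for the gap by which the trimethylsiloxy member would lie below the other, both barriers taken in electronic energy above the reactant at its lowest located minimum at ωB97M-V/def2-TZVP//B3LYP-D3(BJ)/def2-SVP in the gas phase, came out 3.2 kcal/mol too small. Going from the trimethylsiloxy member to the tert-butyl member, the barrier in electronic energy above the reactant at its lowest located minimum at ωB97M-V/def2-TZVP//B3LYP-D3(BJ)/def2-SVP in the gas phase of the tert-butyl member lies 6.2 kcal/mol above that of the trimethylsiloxy member.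

What do the two transition states look like? Bond orders are Wiberg bond orders in the IAO basis and charges are IAO charges, at B3LYP-D3(BJ)/def2-SVP. The bond to ask about next is C2-C9, whose end C2 stands beside the varied position. The share of its change in bond order that C2-C9 has made at the transition state of the trimethylsiloxy member, 21%, is smaller than that at the transition state of the tert-butyl member, 28%.

How does that bond stand against the other breaking bond? At the transition state of the tert-butyl member, C2-C9 is less advanced than C5-O3, and at the transition state of the trimethylsiloxy member, C2-C9 is less advanced than C5-O3. Then comes C5-O3 itself, with the carbons C5 and C9. The two members are about the same in the share of its change in bond order that C5-O3 has made, the charge on C5 and the charge on C9, all at the transition state.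

What differs on the remaining reacting atoms? At the oxygen that departs with C9, the charge on O3 at the transition state of the trimethylsiloxy member, -0.47 e, is more negative than that at the transition state of the tert-butyl member, -0.44 e. At C2 the calculation finds a charge of -0.31 e on C2 at the transition state of the tert-butyl member and a charge of -0.33 e on C2 at the transition state of the trimethylsiloxy member.

Where on the path do these structures stand? In the calculation, the transition state is central in both members.

And where does the step end? The two sides are the diene plus carbon dioxide and the ring, and the reaction energy in electronic energy between the separate, relaxed molecules of the two sides at ωB97M-V/def2-TZVP//B3LYP-D3(BJ)/def2-SVP in the gas phase for the trimethylsiloxy member, -3.7 kcal/mol, and that for the tert-butyl member, -2.9 kcal/mol, are about the same.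

One comparison remains, at the level that supplied the geometries: the barrier in electronic energy above the reactant at its lowest located minimum at B3LYP-D3(BJ)/def2-SVP in the gas phase for the tert-butyl member, 36.3 kcal/mol, is higher than that for the trimethylsiloxy member, 30.8 kcal/mol.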